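The bonds that have to be made and broken stand in the drawn reaction, `CC[S:5]([CH2:3][CH3:9])=[N:6]S(=O)(=O)COC>>[CH2:9]=[CH2:3].CC[S:5][NH:6]S(=O)(=O)COC`. As drawn, from left to right, this step is a syn elimination of a sulfilimine over five centres, the nitrogen taking the beta hydrogen, giving an alkene and a sulfenamide. The step needs one new bond, H9-N6, and two breaks, H9-C9 and C3-S5, while C9-C3 rises to a double bond. The reactant is a single neutral molecule, drawn without formal charges. Its sulfur S5 carries two ethyl groups and a double bond to N6. One of these ethyl groups holds the labelled carbons: C3 is its methylene carbon, bonded to S5, and C9 is its methyl carbon, which bears H9 and two further hydrogens. The other ethyl group carries no labels. Besides S5, N6 bears a sulfonyl group, whose sulfur holds two oxygens and a methoxymethyl group; N6 bears no hydrogen in the reactant. The step gives two molecules. One is ethene, made of C9 and C3 with their new double bond. The other is the sulfenamide, in which S5 now bears one ethyl group and a single bond to N6, and N6 now bears the former H9 beside S5 and the sulfonyl group. Measured from the reactant at its lowest located minimum, the two barriers share one level, B3LYP-D3(BJ)/def2-SVP, which also gave geometries and harmonic frequencies; the gas counts as ideal, 1 atm, 298.15 K; in this class one molecule passes through the saddle point. A Gibbs free energy of activation adds to the electronic barrier the changes in zero-point energy, thermal enthalpy and, times minus the temperature, entropy. In free energy the barrier of this step reads 20.8 kcal/mol, in electronic energy 24.6 kcal/mol: they differ by the correction, -3.8 kcal/mol. The class is counted over 95 steps: their median correction is -3.6 kcal/mol, and four in five of them fall between -4.2 kcal/mol and -3.1 kcal/mol; the step told here lies inside that range. The rule to carry over: electronic barrier less 3.6 kcal/mol gives the barrier in free energy, within 0.6 kcal/mol for at least four in five counted steps. What the median correction gives here, 21.0 kcal/mol, misses the computed 20.8 kcal/mol by 0.2 kcal/mol: inside the margin. This step's electronic barrier is better taken from ωB97M-V/def2-TZVP, which on the same geometries gives 35.5 kcal/mol.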